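`C/[N+:2]([O-:8])=[CH:4]/C1CC1.C1[CH:5]=[CH:9]1>>C[N:2]1[O:8][C@H:9]2C[C@H:5]2[C@H:4]1C1CC1`

`C=C/[CH:4]=[N+:2](/C)[O-:8].C1[CH:5]=[CH:9]1>>C=C[C@H:4]1[N:2](C)[O:8][C@H:9]2C[C@@H:5]12`

The two reactions drawn here belong to one class: read from left to right, each is a 1,3-dipolar cycloaddition of a nitrone to an alkene.

The two structures differ in one place: the group on C4 of the nitrone is a cyclopropyl ring in the cyclopropyl member and a vinyl group in the vinyl member. Each nitrone is a chain of three atoms, C4, N2 and O8, with a double bond between C4 and N2, a positive formal charge on N2, a negative formal charge on O8 and a methyl group on N2. C4 also carries one hydrogen and the varied group. The partner in both members is cyclopropene, a three-membered carbon ring whose double bond joins C5 and C9 and whose third corner is a methylene group. In both members two new bonds form, C4-C5 and O8-C9. C4-N2 drops to a single bond, C5-C9 drops to a single bond, and no bond breaks outright. The changed group stands directly on C4, an atom that takes one of the new bonds, and it stays outside the new ring. Each product has a five-membered ring of N2, O8, C9, C5 and C4, fused to the three-membered ring through C5 and C9, with the methyl group on N2 and the cyclopropyl or vinyl group on C4.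

A barrier means, for both members, the height above the separated molecules; both levels are asked on one set of geometries, optimised at B3LYP-D3(BJ)/def2-SVP; gaps of 1.0 kcal/mol or less are left uncalled; the barriers are told in electronic energy, in the gas phase.

At B3LYP-D3(BJ)/def2-SVP, the cyclopropyl member has a barrier of 3.4 kcal/mol and the vinyl member one of 5.4 kcal/mol; between the two lies a gap of 2.0 kcal/mol, the cyclopropyl member being the lower.

The barriers at B3LYP-D3(BJ)/def2-TZVP are 8.1 kcal/mol for the cyclopropyl member and 9.7 kcal/mol for the vinyl member; the cyclopropyl member's is the lower by 1.6 kcal/mol.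

The cyclopropyl member's barrier moves by +4.7 kcal/mol from B3LYP-D3(BJ)/def2-SVP to B3LYP-D3(BJ)/def2-TZVP, the vinyl member's by +4.3 kcal/mol; the gap, the vinyl member's barrier less the cyclopropyl member's, goes from +2.0 kcal/mol to +1.6 kcal/mol: a move of 0.4 kcal/mol.

Among 161 counted pairs that 208 reactions of the class form, barriers move by 5.1 kcal/mol in the median, gaps by 0.4 kcal/mol, each taken without its sign; in eight of ten pairs the gap moves by 0.9 kcal/mol at most; of the 97 pairs whose gap is called at B3LYP-D3(BJ)/def2-SVP, the order is kept at B3LYP-D3(BJ)/def2-TZVP by 81, turned round by 2 and too close to call for 14; this pair is one of those counted.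

When a further pair of the class is taken up, carry the gap over from B3LYP-D3(BJ)/def2-SVP to B3LYP-D3(BJ)/def2-TZVP unchanged and allow 0.9 kcal/mol, which covers eight cases of ten; a single barrier is another matter: its median move, 5.1 kcal/mol, is at least twice the gap's, 0.4 kcal/mol; how true either level is lies outside these numbers.

This pair's own move of the gap, 0.4 kcal/mol, lies within the 0.9 kcal/mol of eight in ten; the cyclopropyl member has the lower barrier at B3LYP-D3(BJ)/def2-SVP and at B3LYP-D3(BJ)/def2-TZVP alike: the order holds.

How often such an estimate holds was counted on some computed cases of the class; for further cases it may hold less often.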